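Look at the left side of `Clc1ccc([C:5]([O:6][CH2:8][CH:2]=[CH2:9])=[CH2:7])cc1>>Clc1ccc([C:5](=[O:6])[CH2:7][CH2:9][CH:2]=[CH2:8])cc1` and start with what hangs on the reacting atoms. C5 carries the para-chlorophenyl ring, the ether oxygen O6 and a double bond out to the terminal methylene C7. O6 carries C8, the methylene of an allyl group. C8 is joined to C2, which holds one hydrogen and a double bond out to the terminal methylene C9. Chlorine stands on the aryl ring opposite the carbon joined to C5, and no bond on that ring changes.

So the oxygen has a vinyl group on one side and an allyl group on the other. Walk along the chain as drawn: C7, C5, O6, C8, C2, C9. That is six atoms, with a double bond at each end and the single bond O6-C8 at the centre.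

Now the right side. C5 still holds the aryl ring, but it is now a ketone carbon with O6 as its carbonyl oxygen. C7 has become a methylene next to the ketone, and it is joined to C9, another methylene. C2 keeps its one hydrogen, now with a double bond to C8, which has become the terminal methylene. The allyl group has moved from oxygen to carbon and has turned end for end: it leaves through C8 and arrives through C9.

Reading the two sides against each other gives the bookkeeping. C7-C9 forms, joining the two ends of the chain. O6-C8 breaks. C5-O6 rises to a double bond and C8-C2 rises to a double bond. C7-C5 drops to a single bond and C2-C9 drops to a single bond. All of this belongs to one step with one saddle point. At the saddle point the six reacting atoms form a ring, and its shape in the calculation is a boat.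

No structure was relaxed in a solvent: each number there rests on single points at the gas-phase geometries and is set against the gas phase; energies are electronic, at B3LYP-D3(BJ)/def2-SVP, the barrier counted from the minimum at the reactant end of the path; 0.5 kcal/mol or less counts as about the same. For this rearrangement the calculation gives a barrier of 27.5 kcal/mol in the gas phase. In the conductor-like model acetonitrile lowers the barrier by 1.3 kcal/mol and toluene lowers it by 0.7 kcal/mol. In SMD acetonitrile lowers the barrier by 1.2 kcal/mol and toluene lowers it by 0.8 kcal/mol. For each solvent the two continuum models, the conductor-like one and SMD, give barriers within 0.5 kcal/mol of each other. By charge is meant the IAO charge. The labelled atoms are the six of the chain as drawn, C7, C5, O6, C8, C2 and C9, and at them C7-C9 forms, O6-C8 breaks, C5-O6 and C8-C2 rise to double bonds, and C7-C5 and C2-C9 drop to single bonds. Signs aside, the labelled atoms bear 0.12 e more charge at the transition state than at the reactant end of the path. In every 100 of the 2,962 steps computed alike whose labelled atoms bear over 0.10 e more charge, signs aside, at the transition state, acetonitrile in the conductor-like model lowers the barrier in 71, raises it in 9 and leaves it about the same in 20: this step belongs to the 71 with the lower barrier; in SMD acetonitrile lowers this step's barrier.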